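`CS[C:4](=[S:5])[O:8][c:1]1ccccc1C(C)=O>>CS[C:4]([S:5][c:1]1ccccc1C(C)=O)=[O:8]`

`CS[C:4](=[S:5])[O:8][c:1]1ccccc1-c1ccc(Br)cc1>>CS[C:4]([S:5][c:1]1ccccc1-c1ccc(Br)cc1)=[O:8]`

Read from left to right, both reactions drawn here are of one class: each is a 1,3 shift of an aryl group from oxygen to sulfur in O-aryl thiono compounds.

The single change between the two structures is the group on the ring carbon bonded to C1: an acetyl group in the acetyl member and a 4-bromophenyl group in the 4-bromophenyl member. This group therefore stands next to C1, an atom that gains one bond and loses another, and none of its own atoms carries a label. In the acetyl member, the group is attached through its carbonyl carbon, which also bears a methyl group. In the 4-bromophenyl member, a second benzene ring is attached directly, with bromine at the position opposite the bond that joins the two rings. The rest of each reactant is the same: C4 carries a methylsulfanyl group and a double bond to S5, and O8 links C4 to C1 of the ring. In both members, C1-S5 forms and C1-O8 breaks, so the ring carbon exchanges oxygen for sulfur as its partner. At the central carbon, O8-C4 rises to a double bond and C4-S5 drops to a single bond. Each product is thus a carbonyl compound in which C4 bears the methylsulfanyl group and a double bond to O8, and S5 bridges C4 and C1.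

The zero of both barriers is the reactant at its lowest located minimum; which barrier is the lower is said only for gaps over 1.0 kcal/mol; one set of geometries, from the gas phase, serves both media; the numbers compared are electronic energies at B3LYP-D3(BJ)/def2-SVP. In the gas phase the barrier is 38.7 kcal/mol for the acetyl member and 40.8 kcal/mol for the 4-bromophenyl member; between the two lies a gap of 2.1 kcal/mol, the acetyl member being the lower. In a conductor-like polarizable continuum model of acetonitrile one finds a barrier of 39.0 kcal/mol for the acetyl member and of 42.0 kcal/mol for the 4-bromophenyl member: the two lie 3.0 kcal/mol apart, and the acetyl member has the lower barrier. With the change of medium the acetyl member's barrier moves by +0.3 kcal/mol and the 4-bromophenyl member's by +1.2 kcal/mol: the gap (the 4-bromophenyl member's barrier less the acetyl member's) goes from +2.1 kcal/mol to +3.0 kcal/mol and so moves by 0.9 kcal/mol. With 160 pairs of 145 reactions of this class counted, by size, the median move is 0.3 kcal/mol for a barrier and 0.2 kcal/mol for a gap, and eight gaps of ten move by 0.6 kcal/mol or less; of the 41 pairs whose gap is called in the gas phase, the order in the conductor-like model of acetonitrile is the same in 31, the reverse in none and too close to call in 10; this pair is among those counted. Should a further pair of this class come up, what the gap is in the gas phase serves as the estimate in the conductor-like model of acetonitrile, and eight of ten stay within 0.6 kcal/mol of that; a barrier by itself moves by 0.3 kcal/mol in the median, more than a gap (0.2 kcal/mol) but less than twice as far; these numbers leave aside how near the continuum model comes to the truth. Worked on this pair: a move of 0.9 kcal/mol, beyond the allowance of 0.6 kcal/mol; the acetyl member has the lower barrier in the gas phase and in the conductor-like model of acetonitrile alike: the order holds.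

How often such an estimate holds was counted on some computed cases of the class; for further cases it may hold less often.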